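The bonds to be made in `C[CH2:3][OH:9].Cc1cccc([C:4](C)=[O:7])c1>>C[CH:3]=[O:9].Cc1cccc([C@@H:4](C)[OH:7])c1` are H3-C4 and H9-O7, and the bonds to be broken are H3-C3 and O9-H9. As drawn, from left to right, this step is an uncatalysed transfer of two hydrogens from an alcohol to a carbonyl group. In the alcohol `C[CH2:3][OH:9]`, C3 holds H3 and O9 holds H9, and C3 and O9 are joined by a single bond. In the carbonyl partner `Cc1cccc([C:4](C)=[O:7])c1`, C4 is doubly bonded to O7 and also carries a methyl group and a benzene ring with a methyl group of its own.

The drawn products show where each hydrogen ends up. The molecule `C[CH:3]=[O:9]` no longer holds H3 or H9, and C3-O9 rises to a double bond. In `Cc1cccc([C@@H:4](C)[OH:7])c1`, C4-O7 drops to a single bond, with the former H3 on C4 and the former H9 on O7. Both hydrogens leave one molecule and arrive on the other: H3 moves from carbon to carbon, H9 from oxygen to oxygen.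

What the drawing leaves open is how high the barrier stands, where on the path the transition state lies, and how the four bonds change relative to one another. These matters can be followed along the calculated path of this one step, from the reactant end toward the product end.

For the numbers that now enter, unless something else is named, barriers are counted from the complex of the two partners and given in electronic energy, in the gas phase, at B3LYP-D3(BJ)/def2-SVP. As for the bonds, bond orders are Wiberg bond orders in the IAO basis and charges are IAO charges.

The atoms to watch are H3 and H9: the point at 6% of the stretch of the path in which the bonds change has an electronic energy at B3LYP-D3(BJ)/def2-SVP in the gas phase of 13.6 kcal/mol above the complex of the two partners, with 1.87 Å for H3-C4 (bond order 0.06), 1.57 Å for H9-O7 (0.13), 1.10 Å for H3-C3 (0.88), 0.98 Å for O9-H9 (0.75).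

How high is the pass that H3 and H9 have to cross? The calculation arrives at a barrier that comes to 34.2 kcal/mol above the complex of the two partners, in electronic energy at B3LYP-D3(BJ)/def2-SVP in the gas phase. Beside it stands a barrier that comes to 38.1 kcal/mol above the complex of the two partners, in electronic energy at ωB97M-V/def2-TZVP//B3LYP-D3(BJ)/def2-SVP in the gas phase.

Where on the path does the transition state lie? The transition state comes at 46% of the stretch of the path in which the bonds change. Judged by how far the bond changes have come at the transition state, 53% on average (under 40% early, over 60% late), the transition state is central; the per cent of the stretch says where it lies on the way, which is another measure.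

Do H9-O7 and H3-C4, the two new bonds, change together or one after the other? Along the path H9-O7 and H3-C4 change together.

How do the two bonds at H3 stand relative to each other at the transition state? H3-C3 and H3-C4 are about equally far along at the transition state. And the two bonds at H9? H9-O7 and O9-H9 are about equally far along at the transition state.

Back at H3 and H9, the point at 97% of the stretch of the path in which the bonds change has an electronic energy at B3LYP-D3(BJ)/def2-SVP in the gas phase of 19.4 kcal/mol above the complex of the two partners, with 1.11 Å for H3-C4 (bond order 0.85), 0.98 Å for H9-O7 (0.77), 1.81 Å for H3-C3 (0.07), 1.70 Å for O9-H9 (0.10).

The path goes on beyond the point at 97% of that stretch: the energy there is still 14.0 kcal/mol above the minimum at the product end of the path. The step carries a reaction energy that comes to 5.4 kcal/mol between the minima at the two ends of the path, in electronic energy at B3LYP-D3(BJ)/def2-SVP in the gas phase.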